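`FC(F)(F)c1cccc([C@@H:6]2[CH:5]=[C:9](C(F)(F)F)[O:4]2)c1`

Let us start with what stands on the board. We have a four-membered ring of one oxygen and three carbons. C6 carries a hydrogen and an aryl ring with a trifluoromethyl group in the meta position, C5 carries a hydrogen, C9 carries a trifluoromethyl group of its own, and O4 is bonded to both C6 and C9. The step as drawn is `FC(F)(F)c1cccc([C@@H:6]2[CH:5]=[C:9](C(F)(F)F)[O:4]2)c1>>FC(F)(F)c1cccc(/[CH:6]=[CH:5]/[C:9](C(F)(F)F)=[O:4])c1`. As drawn, from left to right, this step is a four-electron ring opening of a 2H-oxete.

Now the bookkeeping from the two drawings. O4-C6 breaks. O4-C9 rises to a double bond, C5-C6 rises to a double bond, and C9-C5 drops to a single bond. The aryl ring ends up on the new double bond, and the trifluoromethyl group on C9 ends up on the new carbonyl carbon.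

What happens to the breaking bond on the way to the saddle point? The optimised structures have O4-C6 at 1.48 Å at the reactant end of the path and O4-C6 at 1.98 Å at the transition state. How far has each bond travelled by then? By bond order is meant the Wiberg bond order in the IAO basis, by charge the IAO charge, at B3LYP-D3(BJ)/def2-SVP. The saddle point holds O4-C6 with a bond order of 0.49 at the transition state, and O4-C6 stands at 49% of its change in bond order. Around the ring, the same structure shows O4-C9 with a bond order of 1.33, C5-C6 with a bond order of 1.16 and C9-C5 with a bond order of 1.54. Where, then, does this structure lie between reactant and product? The saddle point is central, and the path has a single stage.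

Does charge pile up on the two atoms of the breaking bond? The ring begins with a charge of -0.37 e on O4 at the reactant end of the path and a charge of 0.11 e on C6. At the saddle point we find a charge of -0.42 e on O4 at the transition state and a charge of 0.09 e on C6.

How high is the climb, and where does the step end? The level is ωB97M-V/def2-TZVP//B3LYP-D3(BJ)/def2-SVP in the gas phase and the energies are given in free energy (low modes after Grimme, 1 atm), unless something else is named; a barrier is counted from the minimum at the reactant end of the path. The climb comes out as a barrier of 19.3 kcal/mol at ωB97M-V/def2-TZVP//B3LYP-D3(BJ)/def2-SVP in the gas phase, in free energy (low modes after Grimme, 1 atm), above the minimum at the reactant end of the path. The path closes with a reaction energy of -27.5 kcal/mol at ωB97M-V/def2-TZVP//B3LYP-D3(BJ)/def2-SVP in the gas phase, in free energy (low modes after Grimme, 1 atm), between the minima at the two ends of the path.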